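In the azide `C[Si](C)(C)[N:9]=[N+:3]=[N-:8]`, the trimethylsilyl group sits on N9, at one end of the chain N9, N3, N8, and N8 at the other end carries no substituent. In the alkyne `c1cc([C:6]#[CH:1])ccn1`, C6 bears the pyridine ring and C1 bears a hydrogen. Each end of the alkyne can meet either end of the azide, and the fork lies in that pairing.

One way of joining the two molecules is `C[Si](C)(C)[N:9]=[N+:3]=[N-:8].c1cc([C:6]#[CH:1])ccn1>>C[Si](C)(C)[n:9]1[n:3][n:8][cH:1][c:6]1-c1ccncc1`. In this substituted carbon at substituted nitrogen path, N9-C6 forms and N8-C1 forms. The product is `C[Si](C)(C)[n:9]1[n:3][n:8][cH:1][c:6]1-c1ccncc1`, with the pyridine ring on C6 beside the silyl-bearing N9. The other way, the substituted carbon at terminal nitrogen path, gives `C[Si](C)(C)[n:9]1[cH:1][c:6](-c2ccncc2)[n:8][n:3]1`. Here N9-C1 forms and N8-C6 forms, which brings the hydrogen-bearing C1 to N9 and the ring-bearing C6 to N8. Both paths make two new bonds, and at each transition state the reacting atoms form a ring of five atoms, with N3 between N9 and N8.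

The forecaster reasoned that the pyridine ring would leave the alkyne mildly electron-deficient. It reasoned that the filled azide orbital would meet the empty alkyne orbital, with the largest lobes on N8 and C1, but it was mistaken about the azide, whose highest filled orbital is largest on the substituted nitrogen, N9. On that mistaken premise, the pairing would put N8 on C1 and N9 on C6, and it should lean weakly toward the substituted carbon at substituted nitrogen path. The forecaster argued that the trimethylsilyl group on N9 would be forced close to the pyridine ring across the forming N9-C6 bond. The rival path should bring the hydrogen-bearing C1 to N9 and leave the pyridine ring at N8. The forecaster judged that this penalty would outweigh the weak electronic bias. The forecaster reasoned that the two effects would partly cancel in the margin between the paths. The forecaster expected that the substituted carbon at terminal nitrogen path would have the lower barrier.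

Read every energy as electronic energy at ωB97M-V/def2-TZVP on geometries from B3LYP-D3(BJ)/def2-SVP in the gas phase unless the sentence names something else, and every barrier as measured from the separated molecules. The blind forecast that the substituted carbon at terminal nitrogen path would have the lower barrier does not hold: the barrier in electronic energy above the separated molecules at ωB97M-V/def2-TZVP//B3LYP-D3(BJ)/def2-SVP in the gas phase on the substituted carbon at terminal nitrogen path, 21.7 kcal/mol, is higher than that on the substituted carbon at substituted nitrogen path, 20.2 kcal/mol. On the size of the separation between the paths, the blind forecast of 1.5 kcal/mol for the gap by which the substituted carbon at terminal nitrogen path would lie below the other, both barriers taken in electronic energy above the separated molecules at ωB97M-V/def2-TZVP//B3LYP-D3(BJ)/def2-SVP in the gas phase, came out 3.0 kcal/mol too large.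

The two transition states themselves come next. The charges are IAO charges and the bond orders are of Wiberg's kind, in the IAO basis, at B3LYP-D3(BJ)/def2-SVP. At the forming bonds, N9-C6 has covered 21% of the way to its product bond order at the transition state of the substituted carbon at substituted nitrogen path, and N8-C1 has covered 27% of the way to its product bond order. In the rival pairing, N9-C1 has covered 26% of the way to its product bond order at the transition state of the substituted carbon at terminal nitrogen path, and N8-C6 has covered 22% of the way to its product bond order. At the transition state of the substituted carbon at terminal nitrogen path, N9-C1 and N8-C6 are about equally far along. For the position of these saddle points along the way from the molecules to the ring, the transition state is early in both paths.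

Set beside each other, the barrier in electronic energy above the separated molecules at ωB97M-V/def2-TZVP//B3LYP-D3(BJ)/def2-SVP in the gas phase of the substituted carbon at terminal nitrogen path lies 1.5 kcal/mol above that of the substituted carbon at substituted nitrogen path. The substituted carbon at substituted nitrogen path is favoured over the substituted carbon at terminal nitrogen path, of the paths computed.

What, then, sets the two saddle points apart? At the azide ends, the two paths are about the same in the charge on N9 and the charge on N8, all at the transition state. The alkyne carbons are the next place to look. The saddle point with C6 at N9 shows -0.03 e on C6 at the transition state of the substituted carbon at substituted nitrogen path, next to -0.19 e on C1. The saddle point with C1 at N9 shows -0.18 e on C1 at the transition state of the substituted carbon at terminal nitrogen path, next to -0.06 e on C6.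

The two products are a separate question from the two saddle points. For these end points, the reaction energy in electronic energy between the separate, relaxed molecules of the two sides at ωB97M-V/def2-TZVP//B3LYP-D3(BJ)/def2-SVP in the gas phase on the substituted carbon at substituted nitrogen path, -66.0 kcal/mol, is higher than that on the substituted carbon at terminal nitrogen path, -69.3 kcal/mol. One further pair of barriers remains, taken on the same geometries: the barrier in electronic energy above the separated molecules at B3LYP-D3(BJ)/def2-SVP in the gas phase on the substituted carbon at terminal nitrogen path, 16.5 kcal/mol, is higher than that on the substituted carbon at substituted nitrogen path, 14.2 kcal/mol.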